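Start with `n1c2cc(-c3c(onc3C)C)[cH:3][c:8]([c:9]2[nH:4]c1C1CC1)-[c:5]1[c:11]([nH]n[c:1]1[CH:10]1[CH2:6]C1)[CH3:2]`, molecule A, at the five-membered ring that holds an oxygen and carries two methyl groups. That ring hangs on the benzene half of a benzimidazole, whose imidazole half carries a cyclopropyl group. Walk along the benzene half to C8, and the bond C5-C8 leads out to a pyrazole ring. Now take `[cH:22]1c2c(C(CCC2(C)C)(C)C)c[c:16]([CH3:20])[c:15]1-[n:14]1[c:13]2[n:19]cc(C(O)=O)cc2n[c:17]1C(F)(F)[F:18]`, molecule B, and begin at the saturated six-membered ring with its four methyl groups. Cross the benzene ring fused to it and arrive at C15, where the bond N14-C15 leads to an imidazole ring fused to a pyridine that carries a carboxylic acid. In each the step is the passage of two linked aromatic rings through a common plane. Each axis joins a five-membered ring to a six-membered ring, and on the six-membered side it starts from a carbon, C8 in one and C15 in the other. The five-membered side is where they part: C5 is a carbon, N14 a nitrogen. A neural network potential named OrbMol v2 produced geometries and energies. Take molecule A first. Of the four atoms beside the axis of molecule A, C1 bears a branched alkyl carbon, C11 bears a methyl group, C9 belongs to a fused ring and C3 bears a hydrogen. In the flat form of molecule A C1 lines up with C3, and C11 with C9. The twist of one ring against the other of molecule A moves from about 55° through 2° at the saddle point to about 50°, and the torsion C1-C5-C8-C9 of molecule A measures -179° at the saddle point. Where C1 of molecule A passes C3, H10···H3 closes to 2.03 Å at the transition state, and at the transition state, where C11 of molecule A meets C9, H2···H4 is down to 1.87 Å. In the first minimum the angle C1-C5-C8 of molecule A is 127°, at the saddle point 126°, in the second minimum 127°. The torsion C5-C1-C10-C6 of molecule A measures 86° at the transition state, and a turn about C1-C10 of molecule A comes with the motion. The measure is gas-phase electronic energy, from the starting minimum. The turn goes over a saddle point 10.7 kcal/mol above the start for molecule A. Each barrier comes from one starting conformer only. The end of molecule A lies at 0.6 kcal/mol against the start, which counts as level. The potential approximates ωB97M-V with def2-TZVPD. Now to molecule B. Next to the axis of molecule B, C17 bears a trifluoromethyl group, C13 belongs to a fused ring, C16 bears a methyl group and C22 bears a hydrogen. Going through the plane brings C17 of molecule B past C22 and C13 past C16. The twist about N14-C15 of molecule B goes from about 75° in the first minimum to 4° at the saddle and to about 75° in the second minimum, and the torsion C17-N14-C15-C16 of molecule B measures -177° in the transition state. On the edge where C17 of molecule B faces C22, the closest contact at the saddle point is F18···H22 at 2.01 Å, and where C13 of molecule B passes C16, the nearest approach is N19···H20 at 2.38 Å. N14-C15 of molecule B moves from 1.44 Å through 1.47 Å at the transition state to 1.44 Å, and the angle C13-N14-C15 of molecule B moves from 126° through 129° at the saddle point to 126°. That turn takes a climb of 27.7 kcal/mol to the saddle point for molecule B. The end minus the start of molecule B comes to 0.0 kcal/mol, and the two count as level. From molecule A to molecule B the barrier goes up by 17.0 kcal/mol. I read that figure against the two drawings with care. These molecules differ in more than the groups beside the axis. The carboxylic acid on the pyridine and the cyclopropyl group on the imidazole, for instance, sit away from either axis. Each molecule has a single computed saddle point here, and more may exist.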